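`CC(=O)[C:2]#[N+:6][S-:3].C[CH:5]=[O:8]`

Two bonds have to be made, C2-O8 and S3-C5, in `CC(=O)[C:2]#[N+:6][S-:3].C[CH:5]=[O:8]>>CC(=O)[C:2]1=[N:6][S:3][C@@H:5](C)[O:8]1`. As drawn, from left to right, this step is a 1,3-dipolar cycloaddition of a nitrile sulfide to a carbonyl group. The first partner, `CC(=O)[C:2]#[N+:6][S-:3]`, is a nitrile sulfide: C2 carries an acetyl group and is triple-bonded to N6, which bears a formal positive charge, and N6 holds the terminal S3, which bears a formal negative charge. The second partner, `C[CH:5]=[O:8]`, is acetaldehyde, whose carbonyl carbon C5 bears a methyl group and a hydrogen and is double-bonded to O8. The product, `CC(=O)[C:2]1=[N:6][S:3][C@@H:5](C)[O:8]1`, is a neutral five-membered ring of C2, N6, S3, C5 and O8. No bond is gone from the drawing: O8-C5 drops to a single bond, and C2-N6 is drawn double in place of triple. C5 is a stereocentre of defined configuration in the drawn product. By reaction energy is meant the difference between the separate, relaxed molecules of the two sides; the comparison is of electronic energies in the gas phase; the geometries come from B3LYP-D3(BJ)/def2-SVP and stay the same at both levels. This step's reaction energy reads -34.8 kcal/mol at B3LYP-D3(BJ)/def2-SVP and -32.0 kcal/mol at B3LYP-D3(BJ)/def2-TZVP; that is a shift of +2.8 kcal/mol. For this class (63 counted steps), the shift has a median of +2.9 kcal/mol, eight of ten from +2.2 kcal/mol to +3.5 kcal/mol; among those counted, this step lies inside that span. As to a further step of the class, add 2.9 kcal/mol to its reaction energy at B3LYP-D3(BJ)/def2-SVP to estimate the one at B3LYP-D3(BJ)/def2-TZVP, usually to within 0.7 kcal/mol, as far as that span reaches from the median; that margin is on the change of level alone. This step by the rule: -34.8 kcal/mol plus 2.9 kcal/mol comes to -31.9 kcal/mol, against -32.0 kcal/mol at B3LYP-D3(BJ)/def2-TZVP; 0.1 kcal/mol apart, inside the margin.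

How often such an estimate holds was counted on some computed cases of the class; for further cases it may hold less often.

This step's reaction energy is better taken from ωB97M-V/def2-TZVP, which on the same geometries gives -43.6 kcal/mol.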